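On seeing the structures, the forecaster thought of a shift of a saturated carbon from nitrogen to carbon over the one atom that lies between them. The reactant is `CC([N:1]([NH-])[CH:9](C)C)=[C:4]=[NH2+]` and the product is `[H]/N=[N:1]/C(C)=[C:4](/N)[CH:9](C)C`. Read off the drawings, the isopropyl carbon C9 is bonded to N1 in the reactant and to C4 in the product. C9-N1 breaks and C9-C4 forms, and the reacting atoms make a ring of four at the saddle point. The reactant is drawn with a negative charge on the nitrogen attached to N1 and a positive charge on the terminal nitrogen next to C4. The product is drawn without formal charges.

The forecaster reasoned that the loss of these separated charges would pull the step strongly toward the product, and it reasoned that such a pull should keep the transition state from being late. It thought that the anionic nitrogen next to N1 would weaken the bond from N1 to C9. It pictured C4 as an eager acceptor for the migrating carbon. The two methyl groups on C9 were expected to support some positive character on that carbon during the shift. Against all this, the forecaster argued that the tight four-membered arrangement would be costly, and that the old bond would have to give way substantially before the new one could pay anything back. The forecaster concluded that the barrier should sit between easy and forbidding. It expected both partial bonds to be stretched beyond ordinary single bonds, and it expected the forming bond to be the longer of the two. It judged that the transition state would be central.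

Now to what the calculation gives, geometry first. The saddle point shows 2.13 Å for C9-N1 and 2.36 Å for C9-C4 at the transition state. For the electronic side of that same structure, the charges are IAO charges and the bond orders are of Wiberg's kind, in the IAO basis, at B3LYP-D3(BJ)/def2-SVP on the data set's geometries. The calculation gives a bond order of 0.37 for C9-N1 at the transition state and a bond order of 0.34 for C9-C4. On how far each has come: C9-N1 has made 61% of its change in bond order, and C9-C4 has made 34% of its change in bond order. At the transition state, C9-C4 is less advanced than C9-N1. For the pair, on average the two forming and breaking bonds stand at 48% of their change in bond order at the transition state. The charges on the three reacting atoms come out as C9 with a charge of 0.01 e, N1 with a charge of 0.00 e and C4 with a charge of -0.10 e.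

The next question is what this four-membered arrangement costs. A word on conventions: energies are given in electronic energy at B3LYP-D3/TZVP in the gas phase, unless something else is named, and a barrier is counted from the reactant as the data set optimised it on its own. Bond orders and charges are ours, at B3LYP-D3(BJ)/def2-SVP on the geometries of the RGD1 data set; the energies are that set's own, at B3LYP-D3/TZVP; the set assigned the saddle point to this reaction with a trained classifier, and it reports no path followed from it at a DFT level. The data set lists this step in the opposite direction: the side told here as the reactant is the one that it lists as the product, and the barrier told here is counted from the data set's own energies of the saddle point and of that side. For the shift of C9 the calculation gives a barrier of 39.0 kcal/mol in electronic energy at B3LYP-D3/TZVP in the gas phase (above the reactant as the data set optimised it on its own). For the balance between the charged reactant and the neutral product it gives a reaction energy of -37.5 kcal/mol in electronic energy at B3LYP-D3/TZVP in the gas phase (between the molecules of the two sides, each as the data set optimised it on its own). For the way back it gives a reverse barrier in electronic energy at B3LYP-D3/TZVP in the gas phase (above the product as the data set optimised it on its own) that comes to 76.5 kcal/mol.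

That leaves the verdicts, item by item. On the barrier: the blind forecast of 30.0 kcal/mol for the barrier in electronic energy at B3LYP-D3/TZVP in the gas phase (above the reactant as the data set optimised it on its own) was 9.0 kcal/mol too low. On the breaking bond: the blind forecast of 2.05 Å for C9-N1 at the transition state was 0.08 Å too short, which counts as a hit. On the forming bond: the forecast of 2.20 Å for C9-C4 was 0.16 Å too short. On the character of the saddle point: the blind forecast that the transition state would be central holds: this is a central transition state.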